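The drawn reaction, `c1cc([c:2]([CH:3]=[CH2:9])c(c1)C=C)[C@@H](N1CCNCC1)COCc1cc(C(F)(F)F)cc(C(F)(F)F)c1.C[C:4](C)C>>c1(C(F)(F)F)cc(COC[C@@H](c2[c:2](c(C=C)ccc2)[CH:3][CH2:9][C:4](C)(C)C)N2CCNCC2)cc(C(F)(F)F)c1`, joins the tert-butyl radical to one of the two vinyl groups of the substrate. In the substrate, C9 is the terminal methylene carbon of that vinyl group, and C3 carries one hydrogen and is bonded to the ring carbon C2. The two ring positions next to C2 bear the second vinyl group and a stereogenic carbon, which holds a piperazine nitrogen and a side chain with an ether oxygen and an aryl ring carrying two trifluoromethyl groups. C4, the radical carbon of the partner, bears three methyl groups. Between reactants and product, the new bond C9-C4 forms, C3-C9 becomes a single bond, and C3 is the radical carbon of the product. As drawn, the step is an addition of a carbon radical to the unsubstituted end of a vinyl arene. How high is the barrier of this step? How does the number depend on the kind of energy quoted, and on the zero of the count? For the numbers below, numbers mean gas-phase electronic energy, measured from the separated molecules, where nothing else is named. A neural network potential named OrbMol v2 yielded energies and coordinates. The addition to C9 has a barrier of 7.8 kcal/mol, in electronic energy, above the separate molecules. A single starting conformer underlies the barrier.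

The kind of energy comes next. In the treatment of low modes after Grimme, the entropy of each vibration lies between that of a harmonic oscillator and that of a free rotor, and the softer the vibration, the closer it comes to the rotor, while zero-point energy and enthalpy stay harmonic. The barrier measured from the isolated molecules climbs by 12.4 kcal/mol when free energy (low modes after Grimme, 298 K, 1 atm) replaces electronic energy. The same saddle point then stands at a barrier of 20.2 kcal/mol, in free energy, above the separated molecules.

From where is the barrier counted: from the separate molecules, or from the pair that they form? Counted the other way, the saddle point has a barrier of 13.3 kcal/mol, in electronic energy, above the partners' complex. From the partners' complex the electronic barrier is 5.5 kcal/mol higher than from the separated molecules. The free-energy counterpart is a barrier of 13.4 kcal/mol, in free energy, above the complex of both partners.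

The addition has a reaction energy of -19.4 kcal/mol, in electronic energy, between the two end minima (from the complex, not from the separated molecules). The potential imitates ωB97M-V with def2-TZVPD. The energy of the separated reactants was raised by four tenths of a kcal/mol, to match DFT on like steps.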